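What stands on the reacting atoms? The reaction as drawn is `Clc1ccc([C:3]#[CH:1])cc1.C[S:4][OH:9]>>C[S@:4](/[CH:1]=[CH:3]/c1ccc(Cl)cc1)=[O:9]`. C1 ends the alkyne and carries one hydrogen, and C3 carries the chlorophenyl ring. S4 carries the methyl group and O9, and O9 carries H9. Comparing the two sides, two bonds must form, C3-H9 and C1-S4, and O9-H9 breaks. C3-C1 is drawn triple on the left and double on the right, and S4-O9 goes from single to double. The step drawn here, read from left to right, is a syn addition of a sulfenic acid to an alkyne over five centres, giving the vinyl sulfoxide.

A drawing alone gives no barrier. Where do the structures behind the numbers come from? The saddle point and the minima on both sides were optimised at B3LYP-D3(BJ)/def2-SVP, and every other level named below is a single point on those structures. That leaves three things to ask. How high is the barrier at the level of the optimisation? What do the other levels give on the same structures? And how far does each of them stand from that first number?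

Before any number, the convention has to be plain. What follows is electronic energy at B3LYP-D3(BJ)/def2-SVP in the gas phase, with each barrier counted from the separated molecules, wherever nothing else is named. The optimised saddle point carries a barrier of 9.2 kcal/mol in electronic energy above the separated molecules at B3LYP-D3(BJ)/def2-SVP in the gas phase. Does that number belong to the step alone, or to the level too? The check is a single point on the same structures, and it yields a barrier of 15.0 kcal/mol in electronic energy above the separated molecules at B3LYP/6-31G(d)//B3LYP-D3(BJ)/def2-SVP in the gas phase. A second single point, at a different level again, comes out with a barrier of 15.3 kcal/mol in electronic energy above the separated molecules at M06-2X/def2-TZVP//B3LYP-D3(BJ)/def2-SVP in the gas phase.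

What about the energy balance between the two reactants and `C[S@@](=O)/C=C/c1ccc(Cl)cc1`? That number also needs its level named. The optimisation's own energies give a reaction energy that comes to -26.4 kcal/mol in electronic energy between the separate, relaxed molecules of the two sides at B3LYP-D3(BJ)/def2-SVP in the gas phase. The first single point returns a reaction energy that comes to -25.7 kcal/mol in electronic energy between the separate, relaxed molecules of the two sides at B3LYP/6-31G(d)//B3LYP-D3(BJ)/def2-SVP in the gas phase. The second has a reaction energy that comes to -28.4 kcal/mol in electronic energy between the separate, relaxed molecules of the two sides at M06-2X/def2-TZVP//B3LYP-D3(BJ)/def2-SVP in the gas phase.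

Back to the barrier, and to the last open question: how far does each single point stand from the reference? For this saddle point, with B3LYP-D3(BJ)/def2-SVP as the reference, B3LYP/6-31G(d)//B3LYP-D3(BJ)/def2-SVP gives a barrier, counted from the separated molecules, that is 5.8 kcal/mol higher, in electronic energy in the gas phase. For the same saddle point, with B3LYP-D3(BJ)/def2-SVP as the reference, M06-2X/def2-TZVP//B3LYP-D3(BJ)/def2-SVP gives a barrier, counted from the separated molecules, that is 6.1 kcal/mol higher, in electronic energy in the gas phase.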